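`CCOC(=O)C[CH2:9][N+:8]#[C-:3]`

The reacting end of this chain is a methylene carbon, C9, with a second methylene next to it and the carbonyl carbon of an ethyl ester beyond that: `CCOC(=O)C[CH2:9][N+:8]#[C-:3]>>CCOC(=O)C[CH2:9][C:3]#[N:8]`. As drawn, from left to right, this step is a rearrangement of an isocyanide to a nitrile. On the left stands `CCOC(=O)C[CH2:9][N+:8]#[C-:3]`, the ethyl ester of a three-carbon acid, with an isocyano group on C9. C9 is bonded to N8, and C3 is the terminal carbon, bonded only to N8. N8 bears a formal positive charge and C3 a formal negative charge. On the right stands `CCOC(=O)C[CH2:9][C:3]#[N:8]`, the same kind of ethyl ester, now with a cyano group on C9. C9-C3 forms as the new bond, and C9-N8 breaks. N8 is now the terminal atom, bonded only to C3, and C3 stands between C9 and N8. The product carries no formal charges. A reaction energy is the difference between the reactant and the product, each at its lowest located minimum; the comparison is of electronic energies in the gas phase; the geometries come from B3LYP-D3(BJ)/def2-SVP and stay the same at both levels. This step's reaction energy reads -20.3 kcal/mol at B3LYP-D3(BJ)/def2-SVP and -21.7 kcal/mol at B3LYP-D3(BJ)/def2-TZVP: the reaction energy shifts by -1.4 kcal/mol. Among the 192 steps counted for this class, the shift has a median of -1.6 kcal/mol, eight of ten from -1.7 kcal/mol to -1.3 kcal/mol; this step is among those counted and lies inside that span. For a further step of this class, its reaction energy at B3LYP-D3(BJ)/def2-SVP less 1.6 kcal/mol stands for the one at B3LYP-D3(BJ)/def2-TZVP; 0.3 kcal/mol is the margin (how far that span reaches from its median); the margin is on the shift between the two levels alone, not on how accurate either level is. For this step the rule yields -20.3 kcal/mol less 1.6 kcal/mol, that is -21.9 kcal/mol, where B3LYP-D3(BJ)/def2-TZVP gives -21.7 kcal/mol; the two values lie 0.2 kcal/mol apart, inside the margin.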